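Student: How high is the barrier of this cycloaddition, and how does the number depend on the level at which it is evaluated?

Start with the structures. The diene `C[C:6]([CH:1]=[CH2:3])=[CH2:2]` carries a methyl group on C6, one of its two inner carbons; the other inner carbon, C1, bears only hydrogen, and both ends, C3 and C2, are methylene groups. The partner `O=C1N(C2CC2)C(=O)[CH:8]=[CH:7]1` is a five-membered ring in which the double bond C7-C8 has a carbonyl group on either side, and the nitrogen between the two carbonyl groups holds a cyclopropyl ring. In the product `C[C:6]1=[CH:1][CH2:3][C@@H:7]2C(=O)N(C3CC3)C(=O)[C@@H:8]2[CH2:2]1`, C3-C7 forms and C2-C8 forms. C3-C1 drops to a single bond, C6-C2 drops to a single bond and C7-C8 drops to a single bond, while C1-C6 rises to a double bond. At the saddle point the reacting atoms make a ring of six atoms, and the approach is exo.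

The saddle point and the minima on both sides were optimised at B3LYP-D3(BJ)/def2-SVP in the gas phase; every other level is a single point on those geometries. What does a change of level do to the barrier? A word on convention: what follows is electronic energy at B3LYP-D3(BJ)/def2-SVP in the gas phase wherever nothing else is named, with each barrier counted from the separated molecules.

The shifts come before the barriers themselves. With the dispersion term set apart, at B3LYP-D3(BJ)/def2-SVP, in electronic energy, the D3(BJ) dispersion term lowers the barrier, counted from the separated molecules, by 10.0 kcal/mol. Next, with another basis set as well, in electronic energy in the gas phase, the change from B3LYP-D3(BJ)/def2-SVP to B3LYP/6-31G(d)//B3LYP-D3(BJ)/def2-SVP raises the barrier, counted from the separated molecules, by 9.6 kcal/mol. Turning to the next name, in electronic energy in the gas phase, the change from B3LYP-D3(BJ)/def2-SVP to M06-2X/6-31G(d)//B3LYP-D3(BJ)/def2-SVP raises the barrier, counted from the separated molecules, by 3.0 kcal/mol. Then two levels remain that differ from each other in basis set. For one of them, in electronic energy in the gas phase, the change from B3LYP-D3(BJ)/def2-SVP to ωB97X-D/def2-SVP//B3LYP-D3(BJ)/def2-SVP raises the barrier, counted from the separated molecules, by 4.1 kcal/mol. For the other, in electronic energy in the gas phase, the change from B3LYP-D3(BJ)/def2-SVP to ωB97X-D/def2-TZVP//B3LYP-D3(BJ)/def2-SVP raises the barrier, counted from the separated molecules, by 7.7 kcal/mol.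

Which numbers stand behind these shifts? As for the barriers themselves, on the geometries optimised at B3LYP-D3(BJ)/def2-SVP, the saddle point's and those of the minima on both sides, the barrier in electronic energy above the separated molecules in the gas phase comes to 8.4 kcal/mol at B3LYP-D3(BJ)/def2-SVP, 18.0 kcal/mol at B3LYP/6-31G(d), 18.4 kcal/mol at B3LYP/def2-SVP, 11.4 kcal/mol at M06-2X/6-31G(d), 12.5 kcal/mol at ωB97X-D/def2-SVP and 16.0 kcal/mol at ωB97X-D/def2-TZVP.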